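Student: How close can someone come to the barrier and the bond lengths of this cycloaddition from the drawing alone?

Let us begin with what the forecaster could see and what it could not. It had the two drawn molecules, the list of bonds that change, the method and the medium. It had no energy, no distance and no bond order from the calculation. The reaction is `CN(C)/[CH:8]=[CH:6]/[CH:2]=[CH2:4].COC(=O)[CH:9]=[CH2:3]>>COC(=O)[C@@H:9]1[C@@H:8](N(C)C)[CH:6]=[CH:2][CH2:4][CH2:3]1`, and partner A is `[CH2:4]=[CH:2]/[CH:6]=[CH:8]/N(C)C`, which bears C2, C4, C6 and C8, and partner B is `[CH2:3]=[CH:9]C(=O)OC`, which bears C3 and C9. From the drawing anyone can read the following. The dimethylamino group stands on C8, at one end of the four-carbon chain, and C4 is the methylene end opposite to it. In the other molecule the ester group stands on C9, and C3 is its methylene end. C4-C3 forms and C8-C9 forms, so a six-membered ring closes. In the drawn product C2-C6 rises to a double bond.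

Now the reasoning from those structures. The forecaster reasoned that the lone pair on nitrogen would push electron density toward the carbon most remote from it, C4. It reasoned that the ester would leave C3 as the site most in want of electrons. These two atoms were expected to approach closest, so that C4-C3 should already be a short contact at the saddle point. The forecaster thought that C8 and C9 were poorly suited to bond at that stage, so that C8-C9 should remain a much longer contact. The forecaster argued that so good a pairing of the two molecules would need little reorganisation before charge transfer began to pay. The barrier was therefore expected to be low, and the saddle point was expected to come early on the path.

We turn to the optimised structure, whose reacting atoms form a ring of six atoms in the exo, s-cis shape. It is a true saddle point with a single imaginary frequency of 450i cm-1. For the bond between the two methylene ends, the geometry has a C4-C3 distance of 2.01 Å at the transition state. On this distance, the forecast of 2.05 Å for C4-C3 was 0.04 Å too long, which counts as a hit. The contact between the two substituted carbons comes out as a C8-C9 distance of 2.77 Å. The forecast of 2.95 Å for C8-C9 was 0.18 Å too long. For scale, the finished ring has a C4-C3 distance of 1.53 Å at the product end of the path and a C8-C9 distance of 1.54 Å.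

How far have the bonds come at that geometry? One convention is needed here: bond orders are Wiberg bond orders in the IAO basis and charges are IAO charges, at B3LYP-D3(BJ)/def2-SVP. By that measure C4-C3 stands at 49% of its change in bond order at the transition state, and C8-C9 stands at 13% of its change in bond order. Over both bonds, the two forming bonds have made 31% of their change in bond order on average. As to where the saddle point lies along the path, the blind forecast that the transition state would be early holds: the transition state is early. The flow of electrons between the molecules can be read there as well: partner A has given up 0.26 e of charge at the transition state.

That leaves the height of the climb. The convention for energies comes before it: unless something else is named, an energy here is an electronic energy at ωB97M-V/def2-TZVP on geometries from B3LYP-D3(BJ)/def2-SVP in the gas phase, and a barrier is counted from the separated molecules. On the geometry's own method the calculation finds a barrier of 4.8 kcal/mol in electronic energy above the separated molecules at B3LYP-D3(BJ)/def2-SVP in the gas phase. It can be taken apart into its contributions: the 14.2 kcal/mol of electronic energy to distort partner A, the 11.2 kcal/mol of electronic energy to distort partner B and the electronic interaction energy of -20.6 kcal/mol between them add up to the barrier of 4.8 kcal/mol in electronic energy above the separated molecules at B3LYP-D3(BJ)/def2-SVP in the gas phase. The whole reaction comes with a -39.6 kcal/mol reaction energy in electronic energy between the separate, relaxed molecules of the two sides at ωB97M-V/def2-TZVP//B3LYP-D3(BJ)/def2-SVP in the gas phase. With the refined energies, the climb comes out as a barrier of 12.6 kcal/mol in electronic energy above the separated molecules at ωB97M-V/def2-TZVP//B3LYP-D3(BJ)/def2-SVP in the gas phase. Set against that figure, the blind forecast of 10.0 kcal/mol for the barrier in electronic energy above the separated molecules at ωB97M-V/def2-TZVP//B3LYP-D3(BJ)/def2-SVP in the gas phase was 2.6 kcal/mol too low.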